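Reading `COC(=O)[C:6](C)=[N+:1]=[N-:2].CCOC(=O)C[C:8]#[CH:3]>>CCOC(=O)C[C:8]1=[CH:3][C@:6](C)(C(=O)OC)[N:1]=[N:2]1`, I have two bonds to make, C6-C3 and N2-C8. C6-N1 drops to a single bond. C3-C8 goes from a triple bond in the alkyne to a double bond in the ring. That is my list of changes from the drawing.

As drawn, from left to right, this step is a 1,3-dipolar cycloaddition of a diazo compound to an alkyne.

Now the partners, atom by atom. C6 carries a methyl group and a methyl ester group, and it is double-bonded to N1. N1 carries the positive formal charge. N2 carries the negative one and stands at the end of the chain. C3 is the terminal alkyne carbon, and it keeps its hydrogen. C8 is the inner alkyne carbon. It carries a methylene group, and that group leads on to an ethyl ester group.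

Next I join the ends. C6 goes to C3 and N2 goes to C8, so a ring closes. I walk round it: C6, N1, N2, C8, C3, and back to C6. The drawn product has a ring of five atoms. Neither N1 nor N2 has a formal charge in that ring. C6 ends with four neighbours: the methyl carbon, the ester carbon, N1 and C3.

That settles the drawing. Now I go along the path. Energies are given in electronic energy at B3LYP-D3(BJ)/def2-SVP in the gas phase and a barrier is counted from the complex of the two partners, unless something else is named. By bond order is meant the Wiberg bond order in the IAO basis.

I fix my eye on C6-C3 and N2-C8. 1% into the stretch of the path in which the bonds change, the electronic energy at B3LYP-D3(BJ)/def2-SVP in the gas phase stands at 13.1 kcal/mol above the complex of the two partners; C6-C3 is 2.55 Å long (bond order 0.06), N2-C8 is 2.60 Å long (0.05).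

Where does the transition state lie? The transition state comes at 33% of the stretch of the path in which the bonds change.

How high does it stand? The calculation finds a barrier that comes to 23.2 kcal/mol in electronic energy above the complex of the two partners at B3LYP-D3(BJ)/def2-SVP in the gas phase, and beside it a barrier that comes to 24.8 kcal/mol in electronic energy above the complex of the two partners at ωB97M-V/def2-TZVP//B3LYP-D3(BJ)/def2-SVP in the gas phase.

How far have the two forming bonds come at that saddle point? The two forming bonds have made 29% of their change in bond order at the transition state, on average: by that measure (under 40% early, over 60% late) it is early; where it lies on the way, in per cent of the stretch, is another measure.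

I note the shape of the path as well. The path runs in one stage.

Now I return to C6-C3 and N2-C8. 73% into the stretch of the path in which the bonds change, the electronic energy at B3LYP-D3(BJ)/def2-SVP in the gas phase stands at 3.7 kcal/mol below the complex of the two partners; C6-C3 is 1.73 Å long (bond order 0.84), N2-C8 is 1.86 Å long (0.76).

The point at 73% of that stretch is not the path's end: its energy stands 33.5 kcal/mol above the minimum at the product end of the path. In the calculation the step carries a -37.2 kcal/mol reaction energy in electronic energy between the minima at the two ends of the path at B3LYP-D3(BJ)/def2-SVP in the gas phase.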